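How much does the barrier of this step depend on the calculation, and what should I allow for on a next step of its class?

Let us start with the drawing, `C[N:8]([SiH3:6])[C:5](OC1CC1)=[O:1]>>C/[N:8]=[C:5](\OC1CC1)[O:1][SiH3:6]`. On the left stands a carbamate: N8 carries a methyl group and the silyl group, whose silicon Si6 bears three hydrogens besides N8, and N8 is bonded to C5. That carbon carries the carbonyl oxygen O1 and a second oxygen that bears a cyclopropyl ring. As drawn, from left to right, this step is a 1,3-shift of a silyl group from nitrogen to oxygen. At silicon, Si6-O1 forms and Si6-N8 breaks. N8-C5 rises to a double bond and C5-O1 drops to a single bond. In the product, O1 now bears the silyl group, and N8 bears the methyl group and C5.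

On geometries from B3LYP-D3(BJ)/def2-SVP throughout: electronic energies in the gas phase, with barriers from the reactant at its lowest located minimum. At B3LYP-D3(BJ)/def2-SVP this step's barrier is 20.0 kcal/mol, at B3LYP-D3(BJ)/def2-TZVP 19.2 kcal/mol: a move by -0.8 kcal/mol. In its class, 185 steps computed alike, the same change comes to -0.5 kcal/mol in the median and to between -0.9 kcal/mol and -0.2 kcal/mol in eight of ten: this step lies inside that span. The barrier at B3LYP-D3(BJ)/def2-TZVP of a next step computed alike is estimated by its barrier at B3LYP-D3(BJ)/def2-SVP with the class's median added, give or take 0.4 kcal/mol: it held in eight of ten or more of these steps. Left as it stands, this step's 20.0 kcal/mol at B3LYP-D3(BJ)/def2-SVP lies 0.8 kcal/mol from its barrier at B3LYP-D3(BJ)/def2-TZVP; with the median added the sum reads 19.5 kcal/mol and misses by 0.3 kcal/mol: within the allowance. This step belongs to the 185 steps counted.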